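`C[Si](C)(C)O[C:9]([CH:7]=[CH2:8])=[CH2:1].[CH2:3]=[S:4]`

Reading off the drawing: a trimethylsilyloxy group hangs on C9, right next to the reacting carbon C1, and C7 with its one hydrogen links C9 to the other reacting carbon, C8, in `C[Si](C)(C)O[C:9]([CH:7]=[CH2:8])=[CH2:1].[CH2:3]=[S:4]>>C[Si](C)(C)O[C:9]1=[CH:7][CH2:8][CH2:3][S:4][CH2:1]1`. As drawn, from left to right, this step is a hetero-Diels-Alder reaction of a diene with a thiocarbonyl compound. Left side, two molecules. The diene is `[CH2:8]=[CH:7][C:9](=[CH2:1])O[Si](C)(C)C`: C1 and C8 are its two ends, each a plain methylene with nothing on it but hydrogens. The other molecule is `[CH2:3]=[S:4]`, thioformaldehyde, with C3 a methylene carbon double-bonded to S4 and no substituent on either atom. Right side, one molecule, `C[Si](C)(C)O[C:9]1=[CH:7][CH2:8][CH2:3][S:4][CH2:1]1`. Its ring is six-membered, with five carbons and one sulfur. New bonds, two of them: C8-C3 forms and C1-S4 forms. Note which way round: sulfur bonds to the end adjacent to the oxygen-bearing C9, and the partner's carbon bonds to the end that C7 keeps apart from C9. Double bonds of the left side are gone: C9-C1 drops to a single bond, C8-C7 drops to a single bond, C3-S4 drops to a single bond. C7-C9 rises to a double bond, the one double bond in the ring on the right. Electronic energies in the gas phase are used throughout; one set of geometries, optimised at B3LYP-D3(BJ)/def2-SVP, serves both levels; each reaction energy is taken between the separate, relaxed molecules of the two sides. From M06-2X/def2-TZVP to ωB97M-V/def2-TZVP this step's reaction energy goes from -46.6 kcal/mol to -47.5 kcal/mol; that is a shift of -0.9 kcal/mol. Within the class, over 160 counted steps, the median shift is -2.8 kcal/mol and eight of ten fall between -4.3 kcal/mol and -1.4 kcal/mol; this step, not one of those counted, lies over that span. Given a further step of the class, the class's rule gives that step's reaction energy at ωB97M-V/def2-TZVP as the one at M06-2X/def2-TZVP less 2.8 kcal/mol; 1.5 kcal/mol is the margin, as far as that span reaches from the median; the margin is on the shift between the two levels alone, not on how accurate either level is; the margin, 1.5 kcal/mol, is more than half of the median's 2.8 kcal/mol: the rule tells which way the reaction energy shifts rather than by how much. For this step the rule yields -46.6 kcal/mol less 2.8 kcal/mol, that is -49.4 kcal/mol; the calculation at ωB97M-V/def2-TZVP has -47.5 kcal/mol, 1.9 kcal/mol away, outside the margin; the rule aside, only 0.9 kcal/mol separates the value at M06-2X/def2-TZVP from the value at ωB97M-V/def2-TZVP: the estimate lies further off than that.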